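The starting molecule carries a nitrogen bonded to an isopropenyl group, an amino group and a carbon that holds a methyl group, a hydroxyl group and one hydrogen. The whole step reads `C=C(C)N(N)[CH:4](C)[OH:8]>>C=C(C)N(N)[C:4](C)=[O:8].[H][H]`. As drawn, C4-H4 breaks, O8-H8 breaks and H8-H4 forms, leaving an acetyl group on the nitrogen beside a molecule of hydrogen. The reacting atoms form a ring of four atoms at the transition state. In the calculation, at the product end of the path the product molecules lie side by side in one complex.

In e, and in the order reactant end of the path, transition state, product end, the named atoms bear these IAO charges, at B3LYP-D3(BJ)/def2-SVP: H4 0.13, -0.40, -0.03; C4 0.19, 0.47, 0.43; O8 -0.54, -0.59, -0.47; H8 0.34, 0.29, 0.02.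

H4 is the hydrogen on the carbon that bears the hydroxyl group, and of the three places it is at the transition state that H4 is most negative: by 0.53 e against the reactant end of the path, by 0.37 e against the product end. C4 is that carbon itself, flanked by the nitrogen, the methyl group and the oxygen, and on the way to the transition state C4 has become more positive by 0.28 e: the largest such shift among the named atoms.

The Wiberg bond orders (IAO basis, at B3LYP-D3(BJ)/def2-SVP) of the bonds that change, again at the reactant end of the path, the transition state and the product end: H8-H4 0.00, 0.31, 0.99; C4-H4 0.92, 0.22, 0.00; O8-H8 0.86, 0.43, 0.01; C4-O8 0.96, 1.12, 1.73.

C4-H4 is the bond from the hydroxyl-bearing carbon to its hydrogen, and H8-H4 joins that hydrogen to the one from the hydroxyl group; at the transition state C4-H4, which breaks, has gone through 76% of its change in bond order, the most among the bonds that form or break, and H8-H4, which forms, through 32%, the least. A synchronicity of 1 would mean that the bonds that form or break (H8-H4, C4-H4 and O8-H8) have all gone through the same share of their change in bond order at the transition state; it is 0.78, and the bonds that only change their order are not counted in it. Reactant end of the path, transition state, product end: in that order, the sum of the Wiberg orders of the changing bonds that end at one atom: H4 (H8-H4 and C4-H4): 0.92, 0.53, 0.99, the transition state's the lowest of the three; C4 (C4-H4 and C4-O8): 1.88, 1.34, 1.73, the transition state's the lowest of the three. Where a labelled atom with two or more changing bonds is more negative at the transition state than at either end of the path, the sum of these bonds' orders is lowest at the transition state, by 0.10 or more against both ends, in 95 of every 100 such atoms in the steps computed for this set as this one was, neither lowest nor highest by that much in 5, and highest in 0; H4 belongs to the 95 with the lowest sum at the transition state. For expelling hydrogen from the hydroxyl-bearing carbon and its oxygen through this ring, the computed path has a barrier of 75.6 kcal/mol in electronic energy above the minimum at the reactant end of the path at ωB97M-V/def2-TZVP//B3LYP-D3(BJ)/def2-SVP in the gas phase.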